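`O=C(N[C@H]1CC[C:3]1=[O:2])OCc1ccccc1.[IrH+:5]<-1<-2<-3<-45(<-[NH2:7]CC[N:4]5S(C)(=O)=O)<-[c-]5(C)[c]1(C)[c]4([c]3(C)[c]25C)C`

How high is the barrier in this step? The drawing pairs a cyclobutanone, with a benzyl carbamate nitrogen on the ring carbon beside C3, and an iridium hydride complex: `O=C(N[C@H]1CC[C:3]1=[O:2])OCc1ccccc1.[IrH+:5]<-1<-2<-3<-45(<-[NH2:7]CC[N:4]5S(C)(=O)=O)<-[c-]5(C)[c]1(C)[c]4([c]3(C)[c]25C)C>>O=C(N[C@H]1CC[C@H:3]1[OH:2])OCc1ccccc1.[Ir+:5]1<-2<-3<-4<-5([NH:7]CC[N:4]1S(=O)(=O)C)<-[c]1(C)[c]5(C)[c]4([c-]2([c]13C)C)C`. What happens here is the reduction of a carbonyl group by an iridium hydride and the amine bound beside it. A full answer reads the metal first. At the start Ir5 carries pentamethylcyclopentadienyl and a mesylated ethylenediamine. OrbMol v2 (a neural network potential) provided geometries and energies. The charges drawn on the metal and on its ring cancel, and the complex is neutral. The mesyl group sits on N4, the amine N7 carries H7, and H5 sits on the metal. By the drawing, C3-H5 and O2-H7 form while Ir5-H5 and N7-H7 break. At the start and at the end the two drawn molecules make up a single complex.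

The forecaster had the drawing, the kind of step, the method and a note on the starting form, and no number. The forecaster took the metal for a saturated hydride whose methylated ring pushed electron density onto iridium and made H5 more hydridic, with the mesyl group on N4 tempering that push. With the acidic H7 on N7, it pictured both hydrogens moving in one concerted, asynchronous outer-sphere step, the hydride leading and H7 reaching O2 late. The forecaster judged the cyclobutanone activated: moving C3 toward tetrahedral relieved angle strain, and the carbamate nitrogen on the neighbouring carbon made C3 more electrophilic, which in its reasoning pointed to an early saddle point with H5 still far from C3 and Ir5-H5 stretched only modestly. The forecaster supposed that the starting minimum already held a hydrogen bond from N7-H7 to O2; gas-phase charge separation added some cost, while the ring strain and that bond reduced it, leaving a modest barrier. An ordinary ketone was held to be near thermoneutral, as the metal lost its hydride and became an amido, but strain relief, donation from nitrogen to metal and a likely hydrogen bond from the alcohol to N7 made this step exothermic in its view.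

Now the calculation. At the transition state the hydride lies nearer to carbon than to the metal but still bridges both, and the proton is on the move. At the start Ir5-H5 is 1.59 Å, at the saddle point 1.92 Å, and C3-H5 is 1.18 Å in the transition state and 1.09 Å at the end. On C3-H5 at the transition state the forecaster said 1.58 Å, which is 0.40 Å too long; the guess for Ir5-H5 at the transition state, 1.72 Å, was 0.20 Å too short. N7-H7 passes from 1.02 Å at the start to 1.14 Å at the saddle point, and at the end O2-H7 is 0.97 Å. The saddle-point length of O2-H7 is left out, as the method fixes it less well. O2-C3 is 1.20 Å at the start, 1.33 Å in the transition state and 1.42 Å at the end. The angle Ir5-H5-C3 is 146° at the transition state, and the angle N7-H7-O2 is 164° in the transition state. At the start Ir5-N7 is 2.16 Å, at the transition state 2.10 Å, at the end 1.94 Å, and at the start Ir5-N4 is 2.13 Å, at the transition state 2.07 Å, at the end 2.05 Å.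

OrbMol v2 aims to copy ωB97M-V/def2-TZVPD, and a small network trained at this level on similar steps corrected the electronic energies. Electronic energies include no zero-point energy, while a hydrogen moves in this step. The measure is gas-phase electronic energy, from the starting minimum. The step passes through a saddle point 12.2 kcal/mol above the start. The start is one located arrangement of the partners, in one conformer, which need not be the lowest. On the barrier the forecaster offered 9.0 kcal/mol, which is 3.2 kcal/mol too low. Counted from the start, the final form is 2.5 kcal/mol lower. On end minus start the forecaster said -6.0 kcal/mol, which is 3.5 kcal/mol too low. Only this one step of the cycle was computed.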